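`[H]/N=[C:6]([C:8](N)=O)/[C:5](C)=[CH:7]\C`

Which bonds change in this step of one molecule, and what is its barrier? The atoms C5, C6, C7 and C8 make up the ring of four reacting atoms at the saddle point of `[H]/N=[C:6]([C:8](N)=O)/[C:5](C)=[CH:7]\C>>C[CH:7]([C:8](N)=O)[C:5](C)=[C:6]=N`. The steps classed with this one are steps that start from one molecule, taken from two public data sets and computed anew; they share one pattern of bonds with it: a carbon-carbon bond forms, a carbon-carbon bond breaks, a carbon-carbon single bond becomes a double bond and a carbon-carbon double bond becomes a single bond. Of a structure only the changing bonds, and which of them have an atom in common, decide on membership; 10 non-hydrogen atoms is the largest member's size.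

The reactant is an open chain with an imine at one end. The imine nitrogen carries one hydrogen and a double bond to C6. Besides that nitrogen, C6 bears C5 and the carbonyl carbon C8 of a primary amide group. C8 also bears the carbonyl oxygen and the amino group. C5 carries a methyl group and a double bond to C7, and C7 carries one hydrogen and a methyl group of its own.

In the step, C8-C6 breaks and the new bond C8-C7 forms. C5-C7 drops to a single bond, and C6-C5 rises to a double bond. In the product, C7 is a saturated carbon bearing the amide group, its hydrogen and its methyl group. C5 bears a methyl group, with a single bond to C7 and a double bond to C6. C6 bears no substituent and stands between two double bonds, one to C5 and one to the nitrogen, in a ketenimine.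

In this class one molecule passes through the saddle point; its barriers here are measured from the minimum at the reactant end of the path, at B3LYP-D3(BJ)/def2-SVP, gas phase, on that level's own geometries and harmonic frequencies. No vibration is ever at rest; what all of them keep at absolute zero is the zero-point energy, and its change enters the barrier. In electronic energy the barrier is 82.1 kcal/mol, with zero-point energy 78.9 kcal/mol: this step's correction comes to -3.2 kcal/mol. -2.6 kcal/mol is the median correction over 812 of the class's steps, and -3.5 kcal/mol to -1.4 kcal/mol holds four in five of them; the step told here lies inside that range. A margin of 1.2 kcal/mol around the electronic barrier less 2.6 kcal/mol took in at least four in five of these steps: keep it for a further step. 82.1 kcal/mol less 2.6 kcal/mol leaves 79.5 kcal/mol; computed: 78.9 kcal/mol; the gap, 0.6 kcal/mol, lies inside the margin.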